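Two groups sit at the reacting atoms of the terminal alkyne `C[Si](C)(C)CC[C:6]#[CH:9]`: C9 carries a single hydrogen, and C6 carries a two-carbon chain that ends in a trimethylsilyl group. In the sulfenic acid `C[S:8][OH:2]`, S8 carries a methyl group and O2, and O2 carries H2. The step as drawn is `C[Si](C)(C)CC[C:6]#[CH:9].C[S:8][OH:2]>>C[Si](C)(C)CC[C:6](=[CH2:9])[S@@:8](C)=[O:2]`. The step drawn here, read from left to right, is a syn addition of a sulfenic acid to an alkyne over five centres, giving the vinyl sulfoxide. Two new bonds form, one to each alkyne carbon. The O2-H2 bond breaks, and H2 ends up on the terminal carbon, where the C9-H2 bond forms. S8 attaches to the inner alkyne carbon, where the C6-S8 bond forms. C9-C6, drawn triple in the alkyne, drops to a double bond. The product `C[Si](C)(C)CC[C:6](=[CH2:9])[S@@:8](C)=[O:2]` has a methylene end at C9 with two hydrogens, and C6 now bears sulfur beside its chain. S8 bears the methyl group, C6 and a sulfur-oxygen double bond to O2, and it is a stereocentre as drawn. Counted from the separated molecules: electronic energies, gas phase, geometries from B3LYP-D3(BJ)/def2-SVP throughout. Between B3LYP-D3(BJ)/def2-SVP and B3LYP-D3(BJ)/def2-TZVP this step's barrier moves by +1.5 kcal/mol: from 6.7 kcal/mol to 8.2 kcal/mol. In its class the 338 steps computed alike have a median move of +1.7 kcal/mol; eight of ten are found in the span from +1.2 kcal/mol to +2.8 kcal/mol: this step lies inside that span. The rule to carry over to a next step of this class computed alike: barrier at B3LYP-D3(BJ)/def2-SVP plus the class's median gives the barrier at B3LYP-D3(BJ)/def2-TZVP, within 1.1 kcal/mol for eight of ten or more of the steps counted. Left as they are, this step's two barriers are 1.5 kcal/mol apart; with the median added the sum reads 8.4 kcal/mol and misses by 0.2 kcal/mol: within the allowance. This step belongs to the 338 steps counted.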